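The moving part is the bond that joins an amide carbonyl carbon to its nitrogen. In `C#C[CH2:5][N:3]([C:1](=[O:4])[c:6]1ccccc1)[c:2]1nc(-c2ccc(C)cc2C)cs1`, case A, this bond is C1-N3. C1 carries O4 and a phenyl ring through C6, while N3 carries C2, a carbon of a thiazole ring, and C5, a methylene bearing an alkyne. The thiazole ring also holds a dimethylphenyl group. In `COC(=O)c1ccc([CH2:13][N:10]([c:9]2cc(C(=O)Nc3cccnc3Cl)cc(C(F)(F)F)c2)[C:11]([CH2:7][Cl:12])=[O:8])c(F)c1`, case B, the bond is C11-N10. C11 carries O8 and C7, a methylene bearing Cl12, while N10 carries C9, a carbon of a benzene ring, and C13, a benzylic methylene. The ring at C9 also holds a trifluoromethyl group and a carboxamide leading to a chloropyridine, and the ring on C13 holds a fluorine and a methyl ester.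

Each shows a turn around the bond from carbon to nitrogen in an N-aryl amide. Alike in both drawings is the nitrogen, which holds an aromatic ring carbon and a methylene carbon beside the carbonyl carbon. The differences lie in the neighbours: the carbonyl of case A bears a phenyl ring and that of case B a chloromethyl group, and the aromatic ring on nitrogen is a thiazole in case A and a benzene ring in case B. The origin of both energies and geometries is the neural network potential OrbMol v2. The account begins with the amide bearing the thiazole ring. In the starting form C2 of case A stands on the side of O4, and in the final form C5 does. At the top of the barrier C1-N3 of case A comes to 1.45 Å; it is 1.38 Å in the starting form and 1.39 Å in the final form. C1-C6 of case A turns as well on the way, and a turn about N3-C2 of case A comes with the motion.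

The scale is gas-phase electronic energy, from the first minimum. The energy profile gives a barrier of 11.7 kcal/mol for case A. One starting conformer of each molecule was followed. Counted from the start, the final form of case A is 1.0 kcal/mol higher.

The amide bearing the chloromethyl group is followed through the same points. C13 and C9 of case B trade places: C13 is on the side of O8 in the starting form, C9 in the final form. At the top of the barrier both groups on N10 of case B lean toward O8, one on each face of the carbonyl plane. In the starting form the dihedral angle O8-C11-N10-C13 of case B is about 0°, at the top of the barrier 67°, in the final form about 175°. At the top of the barrier the torsion O8-C11-N10-C9 of case B comes to -79°; it is about 180° in the starting form and about 0° in the final form. In the starting form C11-N10 of case B is 1.37 Å, at the top of the barrier 1.44 Å, in the final form 1.37 Å. The total of the bond angles around N10 of case B reads about 350° at the top of the barrier, against 360° in the starting form and 360° in the final form. C11-C7 of case B is 1.52 Å in the starting form, 1.51 Å at the top of the barrier and 1.52 Å in the final form. C13-N10 of case B turns as well on the way, and a turn about C11-C7 of case B comes with the motion. The torsion N10-C11-C7-Cl12 of case B goes from about 70° in the starting form to -51° at the top of the barrier and to about -65° in the final form. Its energy profile gives a 16.9 kcal/mol barrier for case B and 15.9 kcal/mol for the reverse step of case B. The potential was built to copy ωB97M-V with def2-TZVPD. The end of case B lies 1.0 kcal/mol above the start. Each molecule has one computed saddle point here, and more may exist. Placed side by side, the profiles compare directly. Case A passes over a barrier 5.2 kcal/mol lower than that of case B. The groups around the moving bond remain those of the drawings, a phenyl ring and a thiazole ring in case A, a chloromethyl group and a benzene ring in case B. These are different molecules, so a gap in barrier need not come from the axis alone.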